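In `CC(C)[N-:4]/[N+:8](C)=[N:3]/C.[CH:1]#[CH:5]>>CC(C)[N:4]1[N:8](C)[N:3](C)[CH:1]=[CH:5]1`, an isopropyl group sits on N4, a methyl group on N8 and a methyl group on N3, while C1 and C5 each carry one hydrogen. As drawn, from left to right, this step is a 1,3-dipolar cycloaddition of an azimine to an alkyne. The azimine `C/[N:3]=[N+:8](\C)[N-:4]C(C)C` is an open chain of three nitrogens, N4, N8 and N3 in that sequence, with N8 in the middle. N4 bears a formal negative charge and N8 a formal positive charge, and N8 is joined to N3 by a double bond and to N4 by a single bond. The other reactant, `[CH:1]#[CH:5]`, is acetylene, the two-carbon alkyne, whose C1-C5 is a triple bond. The product `CC(C)[N:4]1[CH:5]=[CH:1][N:3](C)[N:8]1C` is a neutral molecule with a five-membered ring of three nitrogens and two carbons. Two bonds form, N3-C1 and N4-C5, one at each end of the nitrogen chain, and each joins a nitrogen to a carbon of the alkyne. No bond is gone outright on the product side. N3-N8 drops to a single bond, and C1-C5 appears in the product as a double bond. The formal charges of the azimine are absent from the product, where N4, N8 and N3 each have three single bonds. Both levels are run on one set of geometries, from B3LYP-D3(BJ)/def2-SVP; each reaction energy is taken between the separate, relaxed molecules of the two sides; the energies are electronic, in the gas phase. At B3LYP/def2-SVP this step's reaction energy is -50.0 kcal/mol; at B3LYP-D3(BJ)/def2-SVP it is -57.0 kcal/mol; the shift is -7.0 kcal/mol. Within the class, over 413 counted steps, the shift has a median of -8.1 kcal/mol, eight of ten from -9.8 kcal/mol to -6.8 kcal/mol; this step, one of those counted, lies inside that span. Given a further step of the class, its reaction energy at B3LYP/def2-SVP less 8.1 kcal/mol stands for the one at B3LYP-D3(BJ)/def2-SVP, give or take 1.7 kcal/mol, as far as that span reaches from the median; it is the shift's spread that the margin measures: how near either level comes to the true value is another matter. For this step the rule yields -50.0 kcal/mol less 8.1 kcal/mol, that is -58.1 kcal/mol; at B3LYP-D3(BJ)/def2-SVP the calculation gives -57.0 kcal/mol, 1.1 kcal/mol away, inside the margin.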